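The bonds to be made and broken are read from the reaction `Clc1cccc([C:6]2=[CH:1][CH:3]=[CH:7][CH2:5][S:9]2)c1>>Clc1cccc([C:6](/[CH:1]=[CH:3]\[CH:7]=[CH2:5])=[S:9])c1`. S9-C5 breaks, and the drawing shows no new bond between two atoms that were apart. The six-membered ring of the reactant holds S9, C6, C1, C3, C7 and C5, with the chlorine-bearing benzene ring on C6 and the saturated carbon at C5. Once S9-C5 is gone, these six atoms form an open chain running from S9 to C5. The double bonds change places along that chain. S9-C6 rises to a double bond, C3-C1 rises to a double bond, and C5-C7 rises to a double bond. C1-C6 drops to a single bond, and C7-C3 drops to a single bond. Apart from the benzene ring, the ring as drawn has two double bonds and the open chain has three.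

The step drawn here, read from left to right, is a six-electron ring opening of a 2H-thiopyran, in which the bond from sulfur to the saturated ring carbon breaks, to an open-chain thiocarbonyl compound with a cis middle double bond.

What does it cost to reach the saddle point between these two structures, and how far does that number differ from one level to another? What separates the ring and the open chain in energy? The level is B3LYP-D3(BJ)/def2-SVP in the gas phase and the energies are given in electronic energy, unless something else is named; a barrier is counted from the reactant at its lowest located minimum. The saddle point and the minima on both sides were optimised at B3LYP-D3(BJ)/def2-SVP, and each other level is a single point on those geometries.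

Three such levels stand beside the geometry's own, and the shifts come before the barriers. Set against B3LYP-D3(BJ)/def2-SVP, B3LYP-D3(BJ)/6-31G(d)//B3LYP-D3(BJ)/def2-SVP moves the barrier, counted from the reactant at its lowest located minimum, by 0.5 kcal/mol, which counts as about the same, both in electronic energy in the gas phase. Turning to the next level, set against B3LYP-D3(BJ)/def2-SVP, M06-2X/6-31G(d)//B3LYP-D3(BJ)/def2-SVP raises the barrier, counted from the reactant at its lowest located minimum, by 5.7 kcal/mol, both in electronic energy in the gas phase. For the third, set against B3LYP-D3(BJ)/def2-SVP, ωB97X-D/def2-TZVP//B3LYP-D3(BJ)/def2-SVP raises the barrier, counted from the reactant at its lowest located minimum, by 6.7 kcal/mol, both in electronic energy in the gas phase.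

The barriers themselves come in the same order of levels, with the geometry's own level at the head. Level after level on the same structures (the saddle point and the minima on both sides, from B3LYP-D3(BJ)/def2-SVP), the barrier in electronic energy above the reactant at its lowest located minimum in the gas phase reads 26.6 kcal/mol at B3LYP-D3(BJ)/def2-SVP, 26.1 kcal/mol at B3LYP-D3(BJ)/6-31G(d), 32.3 kcal/mol at M06-2X/6-31G(d) and 33.3 kcal/mol at ωB97X-D/def2-TZVP.

Now the reaction energies between the ring and the open chain. For `Clc1cccc(C2=CC=CCS2)c1` and `C=C/C=C\C(=S)c1cccc(Cl)c1`, the calculation has a reaction energy between the reactant and the product, each at its lowest located minimum, in electronic energy at B3LYP-D3(BJ)/def2-SVP in the gas phase that comes to 15.7 kcal/mol. Next comes a reaction energy between the reactant and the product, each at its lowest located minimum, in electronic energy at B3LYP-D3(BJ)/6-31G(d)//B3LYP-D3(BJ)/def2-SVP in the gas phase that comes to 14.5 kcal/mol. The third entry is a reaction energy between the reactant and the product, each at its lowest located minimum, in electronic energy at M06-2X/6-31G(d)//B3LYP-D3(BJ)/def2-SVP in the gas phase that comes to 19.0 kcal/mol. The fourth entry is a reaction energy between the reactant and the product, each at its lowest located minimum, in electronic energy at ωB97X-D/def2-TZVP//B3LYP-D3(BJ)/def2-SVP in the gas phase that comes to 19.2 kcal/mol.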